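The forecaster thought of the two ends pairing off on seeing `c1ccc([N-:7][N+:9]#[CH:8])cc1.O=C[CH:2]=[CH2:3]>>O=C[C@H:2]1[N:7](c2ccccc2)[N:9]=[CH:8][CH2:3]1`.

As drawn, from left to right, this step is a 1,3-dipolar cycloaddition of a nitrile imine to an alkene.

Partner A is `[CH:8]#[N+:9][N-:7]c1ccccc1`, which bears N7, C8 and N9, and partner B is `[CH2:3]=[CH:2]C=O`, which bears C2 and C3.

Let us read the drawing on the board together. Partner A carries a phenyl group on N7, N9 sits between N7 and C8, and C8 is the terminal carbon. Partner B has its formyl group on C2, and C3 is the methylene end. Two bonds form, C8-C3 and N7-C2, and a ring of five atoms closes in the product. The double bond C3-C2 drops to a single bond, and the triple bond C8-N9 drops to a double bond.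

Now we follow the forecaster's line of thought. The forecaster reasoned that the formyl group should draw density out of the alkene, and that this would leave C3 the more electrophilic end. It reasoned that C8 should be the most nucleophilic atom of the dipole, so that C8-C3 would run ahead on the way to the saddle point. The forecaster expected N7-C2 to lag and stay long, since that bond joins the nitrogen to the carbon bearing the formyl group. The phenyl group should also spread the charge on N7 and delay that bond further. The forecaster judged the dipole high in energy and the alkene strongly activated; it inferred its figure for the barrier from that pairing. The forecaster argued that forming two sigma bonds should release a great deal of energy, and that the saddle point should therefore resemble the reactants. It concluded that both new bonds should still be long and that the transition state should be early.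

Now we leave the forecast and turn to the calculation. Here the level is ωB97X-D/def2-TZVP//B3LYP-D3(BJ)/def2-SVP in the gas phase, energies are told in electronic energy and a barrier is measured from the complex of the two partners, save where something else is named. Going from the complex to the ring, the path has a single stage. How high is the step? The calculation gives a barrier of 7.2 kcal/mol at ωB97X-D/def2-TZVP//B3LYP-D3(BJ)/def2-SVP in the gas phase, in electronic energy, above the complex of the two partners. The blind forecast of 9.0 kcal/mol for the barrier in electronic energy above the complex of the two partners at ωB97X-D/def2-TZVP//B3LYP-D3(BJ)/def2-SVP in the gas phase proved 1.8 kcal/mol too high, which counts as a hit.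

The full step comes to a -59.6 kcal/mol reaction energy at ωB97X-D/def2-TZVP//B3LYP-D3(BJ)/def2-SVP in the gas phase, in electronic energy, between the minima at the two ends of the path.

Let us draw in the frontier orbitals next. We place the HOMO of partner A at -5.9 eV at B3LYP-D3(BJ)/def2-SVP and the LUMO of partner B at -2.0 eV at B3LYP-D3(BJ)/def2-SVP on the board. The gap from the HOMO of partner B to the LUMO of partner A at B3LYP-D3(BJ)/def2-SVP, 5.7 eV, is larger than the gap from the HOMO of partner A to the LUMO of partner B at B3LYP-D3(BJ)/def2-SVP, 3.9 eV.

What does each partner pay to take up its shape at the saddle point? The electronic distortion energy of partner A at B3LYP-D3(BJ)/def2-SVP in the gas phase, 7.0 kcal/mol, is larger than that of partner B, 2.4 kcal/mol. Then we write down an electronic interaction energy of -11.9 kcal/mol between the two distorted partners at the transition state at B3LYP-D3(BJ)/def2-SVP in the gas phase.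

Now the geometry of the saddle point, one new bond at a time. The optimised structure has a C8-C3 distance of 2.29 Å at the transition state. The forecast of 2.20 Å for C8-C3 proved 0.09 Å too short, which counts as a hit. On the other side of the ring we find an N7-C2 distance of 2.63 Å. The forecast of 2.55 Å for N7-C2 proved 0.08 Å too short, which counts as a hit. For scale, the finished ring has a C8-C3 distance of 1.51 Å at the product end of the path and an N7-C2 distance of 1.47 Å.

How far have the bonds come? The bond orders are of Wiberg's kind, in the IAO basis, at B3LYP-D3(BJ)/def2-SVP. At the saddle point we read a bond order of 0.27 for C8-C3 at the transition state and a bond order of 0.12 for N7-C2. The three bonds of the old frame show a bond order of 2.11 for C8-N9, a bond order of 1.64 for C3-C2 and a bond order of 1.48 for N9-N7. C8-C3 has made 26% of its change in bond order, and N7-C2 has made 12% of its change in bond order. Along the path N7-C2 lags behind C8-C3. On average the two forming bonds stand at 19% of their change in bond order at the transition state. The blind forecast that the transition state would be early holds: this is an early transition state.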